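`[H]/[N:9]=[CH:5]/C(N)[C:1](C)([OH:2])[C:4](C)=O`

Six atoms make up the ring in which the bonds change at the saddle point: C1, O2, H2, N9, C5 and C4. Going round it tells the whole step. The starting material is `[H]/[N:9]=[CH:5]/C(N)[C:1](C)([OH:2])[C:4](C)=O`. C1 is a carbon that carries a methyl group, the hydroxyl group O2-H2 and the acetyl carbon C4. One carbon along the chain, past the carbon that bears the amino group, sits the imine C5-N9.

In the product, `C[C:4](=O)[CH:5](C(N)[C:1](C)=[O:2])[NH2:9]`, the acetyl group has changed its place. C1-C4 breaks and C5-C4 forms, so the acetyl carbon leaves C1 and ends up on the former imine carbon. In the same step the hydroxyl hydrogen crosses over: O2-H2 breaks and N9-H2 forms. What is left behind adjusts as the drawing demands. C1-O2 rises to a double bond, which turns the old carbinol carbon into a ketone, and C5-N9 drops to a single bond, which turns the imine into a primary amine. Two bonds break, two bonds form, and the outcome is a diamino diketone.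

A carbon-carbon bond has to be given up here while a proton is handed across the ring. How high is the price for that? And how does the answer differ with the level at which the energy is evaluated? The saddle point and the minima on both sides of it were optimised at B3LYP-D3(BJ)/def2-SVP; the other two levels are single points on those structures.

A word on conventions comes next: energies are given in electronic energy at B3LYP-D3(BJ)/def2-SVP in the gas phase, unless something else is named, and a barrier is counted from the minimum at the reactant end of the path. For the acetyl shift the calculation finds a barrier of 49.8 kcal/mol in electronic energy above the minimum at the reactant end of the path at B3LYP-D3(BJ)/def2-SVP in the gas phase. The step ends with a reaction energy of -5.2 kcal/mol in electronic energy between the minima at the two ends of the path at B3LYP-D3(BJ)/def2-SVP in the gas phase.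

Now the second level. On the same structures the climb comes out as a barrier of 56.6 kcal/mol in electronic energy above the minimum at the reactant end of the path at M06-2X/def2-TZVP//B3LYP-D3(BJ)/def2-SVP in the gas phase. Set against the geometry's own level, in electronic energy in the gas phase, the change from B3LYP-D3(BJ)/def2-SVP to M06-2X/def2-TZVP//B3LYP-D3(BJ)/def2-SVP raises the barrier, counted from the minimum at the reactant end of the path, by 6.8 kcal/mol. The balance between the two ends is a reaction energy of -5.3 kcal/mol in electronic energy between the minima at the two ends of the path at M06-2X/def2-TZVP//B3LYP-D3(BJ)/def2-SVP in the gas phase.

Then the third level, for which the result is a barrier of 56.2 kcal/mol in electronic energy above the minimum at the reactant end of the path at ωB97M-V/def2-TZVP//B3LYP-D3(BJ)/def2-SVP in the gas phase. The two ends of the path are separated by a reaction energy of -5.9 kcal/mol in electronic energy between the minima at the two ends of the path at ωB97M-V/def2-TZVP//B3LYP-D3(BJ)/def2-SVP in the gas phase. As for the shift, in electronic energy in the gas phase, the change from B3LYP-D3(BJ)/def2-SVP to ωB97M-V/def2-TZVP//B3LYP-D3(BJ)/def2-SVP raises the barrier, counted from the minimum at the reactant end of the path, by 6.4 kcal/mol.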